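In `C=[C:1]1[O:9][C:4](=O)[C@@:5]1(C)C(F)(F)F>>C=[C:1]=[C:5](C)C(F)(F)F.O=[C:4]=[O:9]`, C5-C4 and O9-C1 have to break: how high is the barrier of that step, and what can you carry over to another step of its kind?

The step drawn here, read from left to right, is a loss of carbon dioxide from a 4-alkylidene beta-lactone to an allene.

Let us read the drawing patiently, atom by atom. The reactant is a four-membered ring of C1, O9, C4 and C5. C1 bears no hydrogen: it carries a double bond to a methylene end outside the ring and is joined to O9 on one side and to C5 on the other. O9 is the ring oxygen, bonded to C1 and C4. C4 is the carbonyl carbon, with a doubly bonded oxygen of its own, and it stands between O9 and C5. C5 is a quaternary stereocentre that bears a methyl group and a trifluoromethyl group besides its two ring bonds. C5-C4 and O9-C1 are the two ring bonds that share no atom, and when both break, one molecule gives two. C5-C1 rises to a double bond, and C4-O9 rises to a double bond. C1 now stands at the centre of the allene, doubly bonded to its methylene end and to C5, and C4 stands at the centre of carbon dioxide, doubly bonded to O9 and to the former carbonyl oxygen.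

One level throughout, B3LYP-D3(BJ)/def2-SVP, geometries and harmonic frequencies included; 298.15 K, an ideal gas at 1 atm; in this class one molecule passes through the saddle point; each barrier is taken from the reactant at its lowest located minimum. From electronic to Gibbs free energy a barrier adds three changes: zero-point energy, thermal enthalpy, and entropy times minus the temperature. In free energy the barrier of this step reads 44.2 kcal/mol, in electronic energy 48.4 kcal/mol: they differ by the correction, -4.2 kcal/mol. The entropy term alone comes to -1.6 kcal/mol: a single molecule keeps its translation and nearly all its rotation on the way to the saddle point. Over 60 counted steps of the class: a median correction of -3.9 kcal/mol, -4.5 kcal/mol to -3.1 kcal/mol for four in five; this step's correction lies inside that range. An estimate for a further step of the class: its electronic barrier with 3.9 kcal/mol taken off, give or take 0.8 kcal/mol; at least four counted steps in five bear that out. For this step the median correction gives 44.5 kcal/mol, the computed barrier 44.2 kcal/mol: a gap of 0.3 kcal/mol, inside the margin.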